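`N#C[c:4]1[cH:6][cH:5]o[cH:7]1.N#C[CH:1]=[CH2:2]`

Notes to self. The ring in which the bonds change runs C1, C2, C5, C6, C4, C7: six reacting atoms at the saddle point, which is the endo one. The whole step is `N#C[c:4]1[cH:6][cH:5]o[cH:7]1.N#C[CH:1]=[CH2:2]>>N#C[C:4]1=[CH:6][C@@H:5]2O[C@H:7]1[C@H:1](C#N)[CH2:2]2`. The furan `N#C[c:4]1[cH:6][cH:5]o[cH:7]1` carries its cyano group on C4, and C5 and C7 are the two carbons next to the ring oxygen. The alkene `N#C[CH:1]=[CH2:2]` has its cyano group on C1, and C2 is the methylene end.

Reading the product `N#C[C:4]1=[CH:6][C@@H:5]2O[C@H:7]1[C@H:1](C#N)[CH2:2]2` against the reactants: C5-C2 forms and C7-C1 forms, so the substituted carbon of the alkene ends up beside C7, the furan carbon that neighbours C4. C6-C4 rises to a double bond. C5-C6 drops to a single bond, C4-C7 drops to a single bond, and C2-C1 drops to a single bond. The oxygen stays between C5 and C7 and becomes the bridge of the bicycle.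

The saddle point and the minima on both sides were optimised at B3LYP-D3(BJ)/def2-SVP in the gas phase; the remaining levels are single points on those geometries. What I want to keep for later: how much does the barrier of this one step depend on the level named next to it? And what does the dispersion term do to it?

Convention before any energy: barriers are counted from the separated molecules; unless something else is named they are given in electronic energy, in the gas phase, at B3LYP-D3(BJ)/def2-SVP.

Shifts, starting from the geometry's own level. For the dispersion term, at B3LYP-D3(BJ)/def2-SVP, in electronic energy, the D3(BJ) dispersion term lowers the barrier, counted from the separated molecules, by 7.9 kcal/mol. Keeping the dispersion-corrected method and swapping only the basis set, in electronic energy in the gas phase, the change from B3LYP-D3(BJ)/def2-SVP to B3LYP-D3(BJ)/6-31G(d)//B3LYP-D3(BJ)/def2-SVP moves the barrier, counted from the separated molecules, by 0.9 kcal/mol, which counts as about the same. On to the next level in line, in electronic energy in the gas phase, the change from B3LYP-D3(BJ)/def2-SVP to M06-2X/6-31G(d)//B3LYP-D3(BJ)/def2-SVP moves the barrier, counted from the separated molecules, by 0.2 kcal/mol, which counts as about the same. For the remaining one, in electronic energy in the gas phase, the change from B3LYP-D3(BJ)/def2-SVP to ωB97M-V/def2-TZVP//B3LYP-D3(BJ)/def2-SVP raises the barrier, counted from the separated molecules, by 3.7 kcal/mol.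

Now the barriers themselves, same order. In the calculation, the barrier in electronic energy above the separated molecules in the gas phase, always with the saddle point and the minima on both sides as optimised at B3LYP-D3(BJ)/def2-SVP, comes to 18.0 kcal/mol at B3LYP-D3(BJ)/def2-SVP, 26.0 kcal/mol at B3LYP/def2-SVP, 17.1 kcal/mol at B3LYP-D3(BJ)/6-31G(d), 18.2 kcal/mol at M06-2X/6-31G(d) and 21.8 kcal/mol at ωB97M-V/def2-TZVP.

How does the energy of `N#CC1=C[C@H]2C[C@@H](C#N)[C@@H]1O2` against the two separated reactants come out across the same levels? The geometry's own level yields a -9.3 kcal/mol reaction energy in electronic energy between the separate, relaxed molecules of the two sides at B3LYP-D3(BJ)/def2-SVP in the gas phase. With the dispersion term left off, on the same geometries, comes a -1.8 kcal/mol reaction energy in electronic energy between the separate, relaxed molecules of the two sides at B3LYP/def2-SVP//B3LYP-D3(BJ)/def2-SVP in the gas phase. The other basis set comes with a -11.7 kcal/mol reaction energy in electronic energy between the separate, relaxed molecules of the two sides at B3LYP-D3(BJ)/6-31G(d)//B3LYP-D3(BJ)/def2-SVP in the gas phase. Next stands a -15.2 kcal/mol reaction energy in electronic energy between the separate, relaxed molecules of the two sides at M06-2X/6-31G(d)//B3LYP-D3(BJ)/def2-SVP in the gas phase. The list closes with a -13.3 kcal/mol reaction energy in electronic energy between the separate, relaxed molecules of the two sides at ωB97M-V/def2-TZVP//B3LYP-D3(BJ)/def2-SVP in the gas phase.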